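I start with the drawing: `COC(=O)C[N:1]=[N+:5]=[N-:6].CNC(=O)[CH:9]=[CH2:3]>>CNC(=O)[C@H:9]1[N:1](CC(=O)OC)[N:5]=[N:6][CH2:3]1`. N1 carries a methylene group, and that methylene carries a methyl ester. N5 stands in the middle of the azide chain with a formal positive charge. N6 stands at the open end with a formal negative charge and carries no group. On the alkene, C9 carries an amide group with a methyl on its nitrogen. C3 is a bare methylene end.

The step drawn here, read from left to right, is a 1,3-dipolar cycloaddition of an azide to an alkene. Partner A is `COC(=O)C[N:1]=[N+:5]=[N-:6]`, which bears N1, N5 and N6, and partner B is `[CH2:3]=[CH:9]C(=O)NC`, which bears C3 and C9.

Now the bond list. Two bonds must form: N1-C9 and N6-C3. C9-C3 drops to a single bond. N1-N5 drops to a single bond as well. The product has a ring of five atoms: N1, N5, N6, C3 and C9. The ester chain stays on N1 and the amide stays on C9.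

What would the structures alone suggest? The forecaster reasoned that the amide would leave the alkene electron-poor. It mistook N6 for the nucleophilic end of the azide, which is in fact the substituted nitrogen, N1. On that mistaken premise, the forecaster expected N6 to pair with C3 as the more electrophilic end. That pairing should put N6-C3 ahead of N1-C9 at the transition state. N1-C9 should stay the longer bond, since it links two substituted atoms. The forecaster judged that both distances would lie in the usual range for such additions. It expected a barrier of ordinary cost for an azide addition, counted from the complex of the two partners.

Now the saddle point itself. The optimised structure has N1-C9 at 2.18 Å and N6-C3 at 2.03 Å at the transition state. The forecast of 2.30 Å for N1-C9 was 0.12 Å too long, which counts as a hit. The forecast of 2.10 Å for N6-C3 was 0.07 Å too long, which counts as a hit. The finished ring has N1-C9 at 1.47 Å at the product end of the path and N6-C3 at 1.48 Å.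

Next a yardstick: bond orders are Wiberg bond orders in the IAO basis and charges are IAO charges, at B3LYP-D3(BJ)/def2-SVP. The saddle point carries N1-C9 with a bond order of 0.32 at the transition state and N6-C3 with a bond order of 0.43. Among the bonds already present, I find N1-N5 with a bond order of 1.42, C9-C3 with a bond order of 1.49 and N5-N6 with a bond order of 2.07. N1-C9 stands at 33% of its change in bond order, and N6-C3 stands at 43% of its change in bond order. On average the two forming bonds stand at 38% of their change in bond order. Now the sequence of the two bonds: the blind forecast that N6-C3 would be further along than N1-C9 at the transition state has the numbers leaning in its favour: they put N6-C3 ahead, though not by enough on every measure for a firm call. I also note a synchronicity of 0.86 at the transition state.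

Where on the path does this point lie? The saddle point is early, and along the path the bonds change in one stage. The mode that carries the step has a single imaginary frequency of 404i cm-1.

How high is the climb? Unless something else is named, barriers are counted from the complex of the two partners and given in electronic energy, in the gas phase, at PBE0-D3(BJ)/def2-TZVP//B3LYP-D3(BJ)/def2-SVP. The calculation gives an 18.8 kcal/mol barrier at PBE0-D3(BJ)/def2-TZVP//B3LYP-D3(BJ)/def2-SVP in the gas phase, in electronic energy, above the complex of the two partners. The blind forecast of 18.5 kcal/mol for the barrier in electronic energy above the complex of the two partners at PBE0-D3(BJ)/def2-TZVP//B3LYP-D3(BJ)/def2-SVP in the gas phase was 0.3 kcal/mol too low, which counts as a hit.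

Where does the step end? The ring closes the path with a -23.1 kcal/mol reaction energy at PBE0-D3(BJ)/def2-TZVP//B3LYP-D3(BJ)/def2-SVP in the gas phase, in electronic energy, between the minima at the two ends of the path.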